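I start with the drawing: `CC(C)[C:2](=[O:8])/[CH:7]=[CH:1]\[O:9][SiH3:5]>>CC(C)/[C:2]([O:8][SiH3:5])=[CH:7]/[CH:1]=[O:9]`. Si5 carries three hydrogens and sits on O9. O9 sits on C1, and C1 is double-bonded to C7. C1 and C7 each carry one hydrogen. C7 is joined to C2, and C2 carries the isopropyl group and the carbonyl oxygen O8. The chain O9, C1, C7, C2, O8 links the two oxygens.

Now I compare the two sides. O8-Si5 forms and O9-Si5 breaks. C2-C7 rises to a double bond, and C1-O9 rises to a double bond. O8-C2 drops to a single bond, and C7-C1 drops to a single bond. On the right, Si5 sits on O8, C1 is an aldehyde carbon, and the isopropyl group stays on C2.

As drawn, from left to right, this step is a 1,5-shift of a silyl group between the two oxygens of a silyl enol ether of a 1,3-dicarbonyl compound.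

I have my questions. How high is the climb to the saddle point? Does that figure move when I change the kind of energy? Does it move with the method? Does it move with the medium?

I need a convention before any figure: unless something else is named, an energy here is an electronic energy at ωB97M-V/def2-TZVP on geometries from B3LYP-D3(BJ)/def2-SVP in the gas phase, and a barrier is counted from the minimum at the reactant end of the path. The calculation gives a barrier in electronic energy above the minimum at the reactant end of the path at ωB97M-V/def2-TZVP//B3LYP-D3(BJ)/def2-SVP in the gas phase that comes to 4.7 kcal/mol.

That is the bare electronic energy, and I go from there one kind at a time. Zero-point energy comes in now, and I write down a barrier in electronic energy with zero-point energy above the minimum at the reactant end of the path at ωB97M-V/def2-TZVP//B3LYP-D3(BJ)/def2-SVP in the gas phase that comes to 4.7 kcal/mol. Enthalpy is next, with a barrier in enthalpy above the minimum at the reactant end of the path at ωB97M-V/def2-TZVP//B3LYP-D3(BJ)/def2-SVP in the gas phase that comes to 4.1 kcal/mol. Free energy comes after that, and I note a barrier in free energy (harmonic, 1 atm) above the minimum at the reactant end of the path at ωB97M-V/def2-TZVP//B3LYP-D3(BJ)/def2-SVP in the gas phase that comes to 5.9 kcal/mol.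

What about the soft vibrations? The treatment of low modes after Grimme places each vibration's entropy between that of a harmonic oscillator and that of a free rotor, closer to the rotor the softer the vibration, while zero-point energy and enthalpy stay harmonic. With that treatment the step shows a barrier in free energy (low modes after Grimme, 1 atm) above the minimum at the reactant end of the path at ωB97M-V/def2-TZVP//B3LYP-D3(BJ)/def2-SVP in the gas phase that comes to 5.4 kcal/mol.

The standard state is the last thing to change here. For the other standard state I note a barrier in free energy (harmonic, 1 M) above the minimum at the reactant end of the path at ωB97M-V/def2-TZVP//B3LYP-D3(BJ)/def2-SVP in the gas phase that comes to 5.9 kcal/mol and a barrier in free energy (low modes after Grimme, 1 M) above the minimum at the reactant end of the path at ωB97M-V/def2-TZVP//B3LYP-D3(BJ)/def2-SVP in the gas phase that comes to 5.4 kcal/mol.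

Now I keep the structures and swap the method. On the geometries optimised at B3LYP-D3(BJ)/def2-SVP, the saddle point's and those of the minima on both sides, the barrier in electronic energy above the minimum at the reactant end of the path in the gas phase comes to 5.2 kcal/mol at B3LYP-D3(BJ)/def2-SVP, 4.0 kcal/mol at B3LYP-D3(BJ)/6-31G(d), 3.8 kcal/mol at PBE0-D3(BJ)/def2-SVP, 3.9 kcal/mol at PBE0-D3(BJ)/def2-TZVP and 4.7 kcal/mol at ωB97M-V/def2-TZVP.

I take each one against the level of the geometries. Set against B3LYP-D3(BJ)/def2-SVP, B3LYP-D3(BJ)/6-31G(d)//B3LYP-D3(BJ)/def2-SVP lowers the barrier, counted from the minimum at the reactant end of the path, by 1.2 kcal/mol, both in electronic energy in the gas phase. Next, set against B3LYP-D3(BJ)/def2-SVP, PBE0-D3(BJ)/def2-SVP//B3LYP-D3(BJ)/def2-SVP lowers the barrier, counted from the minimum at the reactant end of the path, by 1.4 kcal/mol, both in electronic energy in the gas phase. Then, set against B3LYP-D3(BJ)/def2-SVP, PBE0-D3(BJ)/def2-TZVP//B3LYP-D3(BJ)/def2-SVP lowers the barrier, counted from the minimum at the reactant end of the path, by 1.3 kcal/mol, both in electronic energy in the gas phase.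

I turn to the continuum media now. Going from the gas phase to a conductor-like polarizable continuum model of acetonitrile at B3LYP-D3(BJ)/def2-SVP, in electronic energy, lowers the barrier, counted from the minimum at the reactant end of the path, by 1.4 kcal/mol. With the other model of that solvent, going from the gas phase to the SMD (solvation model based on density) continuum model of acetonitrile at B3LYP-D3(BJ)/def2-SVP, in electronic energy, lowers the barrier, counted from the minimum at the reactant end of the path, by 1.6 kcal/mol. Then the second solvent comes in, and going from the gas phase to a conductor-like polarizable continuum model of toluene at B3LYP-D3(BJ)/def2-SVP, in electronic energy, moves the barrier, counted from the minimum at the reactant end of the path, by 0.7 kcal/mol, which counts as about the same. With its other model, going from the gas phase to the SMD (solvation model based on density) continuum model of toluene at B3LYP-D3(BJ)/def2-SVP, in electronic energy, moves the barrier, counted from the minimum at the reactant end of the path, by 0.7 kcal/mol, which counts as about the same.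

Where does the step lead? The step has a reaction energy of 0.6 kcal/mol in electronic energy between the minima at the two ends of the path at ωB97M-V/def2-TZVP//B3LYP-D3(BJ)/def2-SVP in the gas phase. I also note a reaction energy of 0.3 kcal/mol in electronic energy between the minima at the two ends of the path at B3LYP-D3(BJ)/def2-SVP in the gas phase.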